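A: One new bond has to be made in `CC(C)[C:2]([C-:8](C#N)[N+:1](c1ccccc1)=[CH2:5])=[O:3]>>CC(C)[C:2]1=[C:8](C#N)[N:1](c2ccccc2)[CH2:5][O:3]1`, and that bond is C5-O3. Nothing has to break outright. N1-C5 drops to a single bond, C2-O3 drops to a single bond, and C8-C2 rises to a double bond.

B: And the substituents and charges?

A: The phenyl group stays on N1, the cyano group on C8 and the isopropyl group on C2. As drawn, N1 carries a formal plus charge and C8 a formal minus charge, and the product carries neither. Its five-membered ring holds O3, C2, C8, N1 and C5.

B: What class of step are we looking at?

A: As drawn, from left to right, this step is a ring closure of an acyl azomethine ylide to a 4-oxazoline.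

B: Where were the structures located?

A: The saddle point and the minima on both sides were optimised at B3LYP-D3(BJ)/def2-SVP. Every other level is a single point on those geometries.

B: Then two questions are open. How high is the barrier at each level, and how far does the number differ from level to level?

A: Begin with the level of the geometry. What follows is electronic energy at B3LYP-D3(BJ)/def2-SVP in the gas phase, with each barrier counted from the reactant at its lowest located minimum, wherever nothing else is named. For this step the calculation arrives at a barrier that comes to 7.1 kcal/mol in electronic energy above the reactant at its lowest located minimum at B3LYP-D3(BJ)/def2-SVP in the gas phase.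

B: And the single points?

A: The first of them yields a barrier that comes to 8.3 kcal/mol in electronic energy above the reactant at its lowest located minimum at M06-2X/6-311+G(d,p)//B3LYP-D3(BJ)/def2-SVP in the gas phase. The second supplies a barrier that comes to 6.6 kcal/mol in electronic energy above the reactant at its lowest located minimum at ωB97X-D/def2-TZVP//B3LYP-D3(BJ)/def2-SVP in the gas phase.

B: Now the reaction energies, in the same order of levels.

A: The closed product comes with a -7.1 kcal/mol reaction energy in electronic energy between the reactant and the product, each at its lowest located minimum at B3LYP-D3(BJ)/def2-SVP in the gas phase. Next stands a -10.8 kcal/mol reaction energy in electronic energy between the reactant and the product, each at its lowest located minimum at M06-2X/6-311+G(d,p)//B3LYP-D3(BJ)/def2-SVP in the gas phase. The last entry is a -11.0 kcal/mol reaction energy in electronic energy between the reactant and the product, each at its lowest located minimum at ωB97X-D/def2-TZVP//B3LYP-D3(BJ)/def2-SVP in the gas phase.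

B: Back to the barrier. What is the shift for the first single point?

A: With B3LYP-D3(BJ)/def2-SVP as the reference, M06-2X/6-311+G(d,p)//B3LYP-D3(BJ)/def2-SVP gives a barrier, counted from the reactant at its lowest located minimum, that is 1.2 kcal/mol higher, in electronic energy in the gas phase.

B: And for the second?

A: With B3LYP-D3(BJ)/def2-SVP as the reference, ωB97X-D/def2-TZVP//B3LYP-D3(BJ)/def2-SVP moves the barrier, counted from the reactant at its lowest located minimum, by no more than 0.5 kcal/mol, in electronic energy in the gas phase: the two values count as about the same.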